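Notes for later, one step. The groups at the reacting atoms can be read straight off the drawing of the reaction: `[CH:3]#[N+:2][NH-:8].c1ccc([C:1](c2ncco2)=[O:5])cc1>>c1ccc([C@@:1]2(c3ncco3)[NH:8][N:2]=[CH:3][O:5]2)cc1`. As drawn, from left to right, this step is a 1,3-dipolar cycloaddition of a nitrile imine to a carbonyl group.

The nitrile imine first, `[CH:3]#[N+:2][NH-:8]`: a chain of three heavy atoms, C3, N2 and N8, with hydrogen as the sole substituent at each end. C3 carries one hydrogen and is triple-bonded to N2. N2 is the middle atom; it carries no hydrogen and has the formal plus charge. N8 carries one hydrogen and the formal minus charge.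

Then the ketone, `c1ccc([C:1](c2ncco2)=[O:5])cc1`. C1 is the carbonyl carbon, double-bonded to O5, and it bears two rings: a phenyl ring and an oxazole ring. The oxazole is attached to C1 through the ring carbon that lies between its nitrogen and its oxygen, so both of those ring atoms stand two bonds away from C1. O5 carries nothing beyond its bond to C1.

Now the changes. Two bonds form in this step: C3-O5 and N8-C1. The carbon end of the chain goes to the carbonyl oxygen, and the nitrogen end goes to the carbonyl carbon. C3-N2 drops to a double bond. O5-C1 drops to a single bond. Neither the phenyl ring nor the oxazole ring has a changing bond as drawn; both stay intact.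

New in `c1ccc([C@@:1]2(c3ncco3)[NH:8][N:2]=[CH:3][O:5]2)cc1` is a neutral ring of five atoms: O5, C1, N8, N2 and C3. C1 is now a stereocentre bearing O5, N8 and the two rings. C3 keeps its hydrogen and now bears O5, and N8 keeps its hydrogen and now bears C1.

Electronic energies in the gas phase, barriers from the separated molecules; both levels on geometries from B3LYP-D3(BJ)/def2-SVP. This step's barrier is 9.0 kcal/mol at M06-2X/def2-TZVP and 7.0 kcal/mol at ωB97M-V/def2-TZVP: it moves by -2.0 kcal/mol. In its class, 35 steps computed alike, the same change comes to -2.0 kcal/mol in the median and to between -3.3 kcal/mol and -1.5 kcal/mol in eight of ten: this step lies inside that span. Add the class's median to a barrier at M06-2X/def2-TZVP: in eight of ten or more of these steps the sum lay within 1.3 kcal/mol of the barrier at ωB97M-V/def2-TZVP; on a next step of the class allow for as much. For this step the sum is 7.0 kcal/mol and the barrier at ωB97M-V/def2-TZVP 7.0 kcal/mol: 0.0 kcal/mol apart, within the allowance; with nothing added the two barriers lie 2.0 kcal/mol apart; this step is one of the 35 steps counted.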